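`C[C:7](C)=[CH:5]CC#N.C1CC1[C:9](=[O:2])[O:10][OH:1]>>C[C:7]1(C)[C@H:5](CC#N)[O:1]1.C1CC1[C:9]([OH:2])=[O:10]`

`C[C:7](C)=[CH:5]C(F)(F)F.C1CC1[C:9](=[O:2])[O:10][OH:1]>>C[C:7]1(C)[C@@H:5](C(F)(F)F)[O:1]1.C1CC1[C:9]([OH:2])=[O:10]`

The two reactions shown share their class: either one, taken from left to right as drawn, is an epoxidation of an alkene by a peracid (the Prilezhaev reaction).

The cyanomethyl member and the trifluoromethyl member share one molecule on the left-hand side: the peracid. It has a cyclopropane ring on C9; C9 is double-bonded to O2 and single-bonded to O10, O10 is bonded to O1, and O1 carries H1. Facing it in each member stands an alkene with a double bond C7-C5, two methyl groups on C7 and one hydrogen on C5. The right-hand side of each member holds an epoxide, a three-membered ring with one oxygen, and cyclopropanecarboxylic acid. The atoms of the epoxide ring are C5, C7 and O1.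

Three new bonds stand on the right-hand side: C7-O1 and C5-O1 close the ring, and H1-O2 forms on the acid. The bonds O1-H1 and O1-O10 are lost. C7-C5 drops to a single bond, C9-O2 drops to a single bond, and O10-C9 rises to a double bond.

The one group changed is the one on C5. In the cyanomethyl member, a methylene carbon is bonded to C5 and carries the cyano group. In the trifluoromethyl member, a carbon with three fluorines is bonded to C5. Each group therefore stands directly on an atom whose bonds change: on an alkene carbon on the left-hand side, on a ring carbon on the right-hand side.

One definition serves both members: right-hand side less left-hand side, taken between the separate, relaxed molecules of the two sides; only the kind of energy changes; level and medium stay B3LYP-D3(BJ)/def2-SVP and the gas phase; a difference of 1.0 kcal/mol or less is too close to call; above that, the lower reaction energy is the more negative or less positive one; the structures of reactants and products were optimised once, at B3LYP-D3(BJ)/def2-SVP, and their harmonic frequencies come from that level too; zero-point correction means adding, for each molecule, the energy that its harmonic vibrations keep at absolute zero.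

Taken in electronic energy, the reaction energy is -51.6 kcal/mol in the cyanomethyl member's case and -48.7 kcal/mol in the trifluoromethyl member's; the two differ by 2.9 kcal/mol, with the cyanomethyl member the lower.

In the zero-point-corrected energy, -50.3 kcal/mol is computed as the reaction energy of the cyanomethyl member, -47.3 kcal/mol as that of the trifluoromethyl member; the two differ by 3.0 kcal/mol, with the cyanomethyl member the lower.

The difference, the trifluoromethyl member's reaction energy less the cyanomethyl member's, is what a formal exchange would cost or give: the trifluoromethyl member's reaction forwards together with the cyanomethyl member's backwards.

The step from electronic energy to the zero-point-corrected energy changes the reaction energy of the cyanomethyl member by +1.3 kcal/mol and that of the trifluoromethyl member by +1.4 kcal/mol; the difference reads +2.9 kcal/mol in electronic energy and +3.0 kcal/mol in the zero-point-corrected energy and so changes by 0.1 kcal/mol.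

The count for this class covers 570 pairs built from 412 reactions: the median shift of a reaction energy is 1.5 kcal/mol in size, the median change of a difference 0.1 kcal/mol; eight in ten differences change by 0.2 kcal/mol or less; ranking is possible in electronic energy for 314 pairs: in the zero-point-corrected energy the ranking comes out the same in 288, opposite in none, too close to call in 26; this pair is part of that count.

If the pair is a new one of this class, the difference in the zero-point-corrected energy can be put equal to the one in electronic energy, a rule that is off by 0.2 kcal/mol or less eight times out of ten; the ranking is kept in 288 of 314 ranked pairs; single reaction energies are shifted at least twice as much, 1.5 kcal/mol against 0.1 kcal/mol in the median; whether the harmonic treatment is right in itself, these counts do not say.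

Carried over unchanged, this pair's difference would be off by 0.1 kcal/mol, within the 0.2 kcal/mol allowed; in electronic energy as in the zero-point-corrected energy, the lower reaction energy belongs to the cyanomethyl member.

How often such an estimate holds was counted on some computed cases of the class; for further cases it may hold less often.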